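`O=C(N[CH2:1][C@@H:4]1[CH2:6][O:2][C@H:3]([CH2:5]NC(=O)c2ccccc2Cl)[CH2:7][O:8]1)c1ccccc1`

Let us begin with the groups beside the ring: on C4 hangs the methylene C1, which leads through an amide nitrogen to a benzoyl group, and on C3 hangs the methylene C5, which leads the same way to a benzoyl group with chlorine on the ring carbon next to the carbonyl-bearing one.

`O=C(N[CH2:1][C@@H:4]1[CH2:6][O:2][C@H:3]([CH2:5]NC(=O)c2ccccc2Cl)[CH2:7][O:8]1)c1ccccc1`

We read the moving part as the ring C4-C6-O2-C3-C7-O8, joined up by the bond from O8 back to C4, with O2 and O8 facing each other across it. No bond forms or breaks: this is a 1,4-dioxane ring leaving its chair. C1 on C4 is equatorial and C5 on C3 is axial in the starting chair. The energies and structures were taken from a neural network potential named OrbMol v2. The path starts from this chair, which need not be the lower one.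

The forecaster, working blind, read the ring as a soft chair, reasoning that its carbon-oxygen torsions cost less than those of an all-carbon ring. The arm on C3 stood axial, yet its axial neighbours across the ring looked few, and the penalty was judged small. Leaving the chair let C5 swing toward a pseudo-equatorial position while C1 stayed roughly equatorial, and the forecaster reckoned that this recovered the strain, lowering the end form a little and the barrier by less. The amide arms seemed to matter more in the gas phase, each nitrogen-hydrogen reaching a neighbouring ring oxygen in a contact that survived the ring change. The twist form might also bring the arms together for some amide-to-amide attraction, though a constrained scan would rarely gain all of it. The aryl rings were set aside as distant spectators. The forecaster therefore settled on a barrier slightly below that of the unsubstituted ring and an end form somewhat above the start.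

Now we turn to the calculated path and put its numbers on the board. The potential was fitted to ωB97M-V in def2-TZVPD. The ring sets out as a chair and finishes as a boat-like form. Barriers start from the first minimum, in gas-phase electronic energy. Starting from the chair, the path climbs to a saddle point 6.4 kcal/mol above the start. The path was traced from a single starting conformer. On the barrier the forecaster named 9.3 kcal/mol, which is 2.9 kcal/mol too high. Next we follow the six ring atoms along the path and write down how puckered they are at each stop. The total pucker of the ring is 0.53 Å in the chair, 0.54 Å in the transition state and 0.69 Å in the boat-like form. Now we go to the far end of the path, where the arms still hang from C4 and C3. Counted from the start, the final form is 3.7 kcal/mol higher. We also write a return barrier of 2.7 kcal/mol beside that minimum. The guess for end minus start, 4.5 kcal/mol, proved 0.8 kcal/mol too high. The step stops short of the inverted chair, which was not calculated.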